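A: Start with what the forecaster could see. It had the drawn structures, the list of bonds that change, the method and the medium. It had no energy, no length and no bond order from the calculation.

B: And the structures themselves?

A: The reactant is `C1[C@H:9]2[CH2:2][CH2:7][O:3][C@@H:8]12`, a cyclopropane fused to a five-membered cyclic ether. The product is the open chain `C(/[CH:9]=[CH:2]\[CH3:7])[CH:8]=[O:3]`. C2-H2 breaks and C7-H2 forms, so C7 ends as a methyl group. C9-C8, a bond of the small ring, breaks, and C7-O3, the ether bond, breaks. C9-C2 rises to a double bond and O3-C8 rises to a double bond, the aldehyde.

B: What did the forecaster make of the barrier?

A: The forecaster reasoned that the opening of the small ring and the new carbonyl and alkene would push the step forward. It thought that a plain ether would be demanding in such a shift. It expected the bent ring bond to be easy to stretch, so the climb should come down considerably.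

B: And the geometry?

A: The forecaster argued that the weakest bond should be the most advanced, so C9-C8 should be stretched farther than C7-O3. The oxygen lone pairs were expected to help the carbonyl along. As to position, the forecaster judged that the energy released would pull the saddle point toward the reactant and that the breaking of two sigma bonds would push it the other way. It concluded that the transition state would be central.

B: Then to the optimised saddle point. Where does the ring bond stand?

A: The reacting atoms form a ring of six atoms there. The cyclopropane bond starts as C9-C8 measuring 1.50 Å at the reactant end of the path, and the saddle point has C9-C8 measuring 2.05 Å at the transition state. On that bond, the forecast of 2.15 Å for C9-C8 came out 0.10 Å too long, which counts as a hit.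

B: How long is the ether bond?

A: It begins as C7-O3 measuring 1.42 Å at the reactant end of the path and appears as C7-O3 measuring 2.18 Å at the transition state. The forecast of 1.95 Å for C7-O3 came out 0.23 Å too short. The guess that C9-C8 would be stretched farther than C7-O3 did not hold.

B: And the hydrogen?

A: For H2, C2-H2 at the transition state, 1.20 Å, is shorter than C7-H2, 1.60 Å. The motion across the top has a single imaginary frequency of 900i cm-1, and C7-H2 makes up 80% of the stretching of the four forming and breaking bonds in the imaginary mode.

B: How far have the bonds come?

A: A convention is needed here: the bond orders are of Wiberg's kind, in the IAO basis and the charges are IAO charges, at B3LYP-D3(BJ)/def2-SVP. Among the heavy atoms, C9-C8 has made 64% of its change in bond order at the transition state, and C7-O3 has made 71% of its change in bond order. For the hydrogen transfer, C2-H2 has made 33% of its change in bond order, and C7-H2 has made 27% of its change in bond order. Over the whole set, the four forming and breaking bonds have made 48% of their change in bond order on average. Regarding the place of the saddle point, the blind forecast that the transition state would be central holds: this is a central transition state.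

B: Now the energies. What is the convention?

A: Throughout, barriers are counted from the minimum at the reactant end of the path; unless something else is named they are given in electronic energy, in the gas phase, at ωB97M-V/def2-TZVP//B3LYP-D3(BJ)/def2-SVP. From end to end the calculation gives a reaction energy of -8.0 kcal/mol in electronic energy between the minima at the two ends of the path at ωB97M-V/def2-TZVP//B3LYP-D3(BJ)/def2-SVP in the gas phase. The climb comes out as a barrier of 72.9 kcal/mol in electronic energy above the minimum at the reactant end of the path at ωB97M-V/def2-TZVP//B3LYP-D3(BJ)/def2-SVP in the gas phase.

B: How does that compare?

A: For the height, the blind forecast of 40.0 kcal/mol for the barrier in electronic energy above the minimum at the reactant end of the path at ωB97M-V/def2-TZVP//B3LYP-D3(BJ)/def2-SVP in the gas phase came out 32.9 kcal/mol too low.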